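`[Rh+2:5]<-1<-2<-3<-4([O:4]C(=[O:2])C)(<-[cH]5[cH]4[cH-]3[cH]1[cH]25)<-[n:6]1c(-c2[cH:3]cc(C)s2)[n+]([O-])c2-c(nc(n(C)c2=O)=O)n1CC>>[Rh+2:5]<-1<-2<-3<-4<-5(<-[cH]6[cH]4[cH]3[cH]2[cH-]16)(<-[O:4]=C(C)[OH:2])[c:3]1c(sc(c1)C)-c1[n+](c2c(=O)n(C)c(nc-2n(CC)[n:6]15)=O)[O-]` I begin at the methyl on the thiophene. I step past the sulfur and reach the ring carbon that carries the fused heterocycle. C3 sits beside that carbon and holds H3. Across the link lies a triazine ring, fused to a pyrimidine ring with two carbonyls and a methyl on nitrogen. The triazine has an oxide on the nitrogen at one side of the link carbon and N6 at the other, and an ethyl sits on the nitrogen beyond N6. N6 lends its electrons to Rh5, and now I am at the metal. The ligands of Rh5 at the start include cyclopentadienyl and acetate. O4 ties the acetate to Rh5, and O2 is the other oxygen of that acetate. The source of energies and geometries is OrbMol v2, a neural network potential. In the drawing Rh5-C3 and H3-O2 form while C3-H3 breaks. The change drawn is a metalation of an aromatic carbon by rhodium, with the proton passed to a bound carboxylate. At the end the drawing holds a new ring: Rh5, C3, the thiophene carbon beside it, the triazine carbon and N6. Acetic acid stays on Rh5 through O4, with the former H3 on O2.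

How far does C3 sit from the metal at the start? At the start C3 is within reach of Rh5, a contact that is not drawn. In the first minimum Rh5-C3 is 2.51 Å, at the saddle point 2.18 Å, in the second minimum 2.01 Å. How far has the hydrogen travelled at the top? C3-H3 is 1.08 Å in the first minimum and 1.25 Å in the transition structure. H3-O2 goes from 1.40 Å at the saddle point to 0.98 Å in the second minimum. Does it travel in a straight line? At the transition state the angle C3-H3-O2 comes to 171°. What is the opening at the metal? The angle O4-Rh5-C3 measures 99° at the saddle point. What do the two anchors do? At the transition state Rh5-O4 measures 2.06 Å; it is 2.03 Å in the first minimum and 2.13 Å in the second minimum. Rh5-N6 comes to 2.18 Å at the saddle, against 2.14 Å in the first minimum and 2.19 Å in the second minimum.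

Now I turn to the energies. OrbMol v2 aims to copy ωB97M-V/def2-TZVPD; a small network trained at this level on like steps corrected the electronic energies. What charge do I carry? The system carries a single positive charge in all, with no counterion. Which form sets my zero? The barrier starts from the form with one free carboxylate arm, not from the chelate. Gas-phase electronic energy is meant, measured from the starting minimum. I read a 4.9 kcal/mol barrier. The barrier belongs to one starting conformer. The step ends 15.4 kcal/mol below its start. I also note a barrier of 20.3 kcal/mol for the way back. Zero-point energy is left out of the electronic energies, and a hydrogen moves in this step.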